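How far does the barrier of this hydrogen-losing step shift between two kinds of calculation, and what should I allow for on a next step of its kind?

Start with the bonds that have to be made and broken in `C[C@H:3]1C[N:5]1[CH3:1]>>C[C:3]1=[N+:5]([CH2-:1])C1.[H][H]`: H3-H1 forms, while C1-H1 and C3-H3 break. What changes in this step is this: a hydrogen-hydrogen bond forms, two carbon-hydrogen bonds break and a carbon-nitrogen single bond becomes a double bond; the class of this step holds steps that start from one molecule, taken from two public data sets and computed anew, that share one pattern of such changes with it. The sorting looks at the changing bonds and at which of them share an atom, at nothing beyond in the molecule; the members hold up to 7 non-hydrogen atoms.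

The reactant `C[C@H:3]1C[N:5]1[CH3:1]` is an aziridine, a three-membered ring of N5, C3 and one unlabelled methylene carbon. C3 is a stereocentre as drawn, and besides its two ring bonds it carries a methyl group and H3. Outside the ring, N5 carries the methyl carbon C1, and H1 is one of the three hydrogens on C1. C1 and C3 are both bonded to N5, and the two departing hydrogens start on these two carbons, one inside the ring and one outside it.

What is new in the organic product `[CH2-:1][N+:5]1=[C:3](C)C1` is a ring double bond between C3 and N5, with a formal positive charge on N5. C3 now bears no hydrogen, and C1 is a methylene end with a formal negative charge. The other product is a hydrogen molecule, `[H][H]`, made of H1 and H3.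

On geometries from B3LYP-D3(BJ)/def2-SVP throughout: electronic energies in the gas phase, with barriers from the minimum at the reactant end of the path. This step's barrier is 81.1 kcal/mol at B3LYP-D3(BJ)/def2-SVP and 90.2 kcal/mol at ωB97M-V/def2-TZVP: it moves by +9.1 kcal/mol. Over 49 steps of the class, computed alike, that change has a median of +8.4 kcal/mol; its middle eight tenths run from +6.3 kcal/mol to +10.4 kcal/mol: this step lies inside that span. An estimate for a next step of the class computed alike: its barrier at B3LYP-D3(BJ)/def2-SVP and the class's median on top, 2.1 kcal/mol either way, for the barrier at ωB97M-V/def2-TZVP; eight of ten or more of the counted steps bear that out. If nothing is added, this step's barrier at B3LYP-D3(BJ)/def2-SVP is 9.1 kcal/mol off the one at ωB97M-V/def2-TZVP; adding the median gives 89.5 kcal/mol and leaves 0.7 kcal/mol: within the allowance. This step is one of the 49 steps counted.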